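`CC[C:2](C)=[N+:6]=[N-:4].CC(C)C[C:7]#[CH:1]`

Two bonds have to be made in this step, C2-C1 and N4-C7, and none is drawn as broken: `CC[C:2](C)=[N+:6]=[N-:4].CC(C)C[C:7]#[CH:1]>>CC[C@:2]1(C)[N:6]=[N:4][C:7](CC(C)C)=[CH:1]1`.

The step drawn here, read from left to right, is a 1,3-dipolar cycloaddition of a diazo compound to an alkyne.

In the diazo compound, C2 carries a methyl group and an ethyl group and is doubly bonded to N6, which is in turn doubly bonded to the terminal atom N4. The formal charges are plus on N6 and minus on N4. In the alkyne, C1 and C7 are joined by a triple bond: C1 is the terminal carbon and bears one hydrogen, and C7 bears an isobutyl group through its methylene carbon.

Each new bond joins an end of the diazo unit to an end of the alkyne unit: the carbon end C2 goes to C1, and the nitrogen end N4 goes to C7. The atoms C2, N6, N4, C7 and C1 thereby close into a five-membered ring as drawn. In that ring C2-N6 drops to a single bond, and C1-C7 drops to a double bond. N6 and N4 are drawn doubly bonded, and the formal charges are gone. C2 now has four neighbours: the methyl carbon, the ethyl carbon, N6 and C1. C7 keeps its isobutyl group, and C1 keeps its hydrogen.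

The drawing gives the two ends of the step and leaves open what lies between them, in energy and in the extent of bonding. For the numbers that enter now, unless something else is named, barriers are counted from the complex of the two partners and given in electronic energy, in the gas phase, at B3LYP-D3(BJ)/def2-SVP. Likewise, by bond order is meant the Wiberg bond order in the IAO basis, by charge the IAO charge.

Where on the path does the transition state lie? The transition state lies at 30% of the stretch of the path in which the bonds change. Take the pair C2 and C1 and the pair N4 and C7 there: the point at 30% of the stretch of the path in which the bonds change has an electronic energy at B3LYP-D3(BJ)/def2-SVP in the gas phase of 15.5 kcal/mol above the complex of the two partners, with 2.23 Å for C2-C1 (bond order 0.29), 2.39 Å for N4-C7 (0.22).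

How high is the climb to that saddle point? The calculation arrives at a barrier that comes to 15.5 kcal/mol above the complex of the two partners, in electronic energy at B3LYP-D3(BJ)/def2-SVP in the gas phase. Beside it stands a barrier that comes to 16.9 kcal/mol above the complex of the two partners, in electronic energy at ωB97M-V/def2-TZVP//B3LYP-D3(BJ)/def2-SVP in the gas phase.

How far have the two forming bonds come at the saddle point? The two forming bonds have made 25% of their change in bond order at the transition state, on average: by that measure (under 40% early, over 60% late) it is early; where it lies on the way, in per cent of the stretch, is another measure. Along the path the bonds change in one stage.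

Where do C2-C1 and N4-C7 stand further along? The point at 97% of the stretch of the path in which the bonds change has an electronic energy at B3LYP-D3(BJ)/def2-SVP in the gas phase of 36.1 kcal/mol below the complex of the two partners, with 1.55 Å for C2-C1 (bond order 0.98), 1.60 Å for N4-C7 (0.95). At 97% of that stretch the path is not yet at its end: the energy there lies 12.0 kcal/mol above the minimum at the product end of the path. The step as a whole has a -48.1 kcal/mol reaction energy between the minima at the two ends of the path, in electronic energy at B3LYP-D3(BJ)/def2-SVP in the gas phase.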